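`C[C:1](C)=[S+:5][O-:4].Fc1cccc([C:6]#[CH:2])c1`

Question: along the path of the step below, where does the transition state lie, how high is the barrier, and in what sequence do the bonds change?

Answer: the reacting atoms form a ring of five atoms at the transition state: C1, S5, O4, C6 and C2. The step as drawn is `C[C:1](C)=[S+:5][O-:4].Fc1cccc([C:6]#[CH:2])c1>>C[C:1]1(C)[S:5][O:4][C:6](c2cccc(F)c2)=[CH:2]1`. The step drawn here, read from left to right, is a 1,3-dipolar cycloaddition of a sulfine (a thiocarbonyl oxide) to an alkyne.

In the first partner, C1 carries two methyl groups and is double-bonded to S5. S5 bears a formal positive charge and is joined to O4, which bears a formal negative charge. In the second partner, C2 carries the hydrogen, C6 carries the fluorophenyl ring, and a triple bond joins the two carbons. Two bonds form, C1-C2 and O4-C6, so C1 meets the carbon with the hydrogen and O4 meets the carbon with the aryl ring. C1-S5 drops to a single bond. C2-C6, triple in the partner, is a double bond in the drawn ring. In that ring, C6 carries O4 and the fluorophenyl ring, C2 keeps its hydrogen, C1 keeps both methyl groups, and S5 remains bonded to C1 and O4. Neither S5 nor O4 bears a formal charge there.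

The setting, unless another is named: electronic energy, B3LYP-D3(BJ)/def2-SVP, the gas phase, with a barrier measured from the complex of the two partners. Throughout, by bond order is meant the Wiberg bond order in the IAO basis, by charge the IAO charge.

Where does the transition state lie? The transition state is reached at 29% of the stretch of the path in which the bonds change. Look at C1-C2 and O4-C6: 29% of the way along the stretch of the path in which the bonds change, the electronic energy at B3LYP-D3(BJ)/def2-SVP in the gas phase lies 22.5 kcal/mol above the complex of the two partners; C1-C2 measures 2.06 Å (bond order 0.42), O4-C6 measures 2.49 Å (0.18).

How high is the barrier? The calculation gives a barrier of 22.5 kcal/mol above the complex of the two partners, in electronic energy at B3LYP-D3(BJ)/def2-SVP in the gas phase. Beside it stands a barrier of 30.1 kcal/mol above the complex of the two partners, in electronic energy at ωB97M-V/def2-TZVP//B3LYP-D3(BJ)/def2-SVP in the gas phase.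

Which of the two new bonds has come further at the transition state? At the transition state, O4-C6 is less advanced than C1-C2.

Do the two bonds change together or one after the other? Along the path C1-C2 changes before O4-C6. In figures, C1-C2 reaches half of its change at 33% of the stretch of the path in which the bonds change, and O4-C6 reaches half of its change at 66% of that stretch. The path runs in one stage.

Beyond the transition state, C1, C2, O4 and C6 are again the atoms to watch: 96% of the way along the stretch of the path in which the bonds change, the electronic energy at B3LYP-D3(BJ)/def2-SVP in the gas phase lies 30.4 kcal/mol below the complex of the two partners; C1-C2 measures 1.54 Å (bond order 0.97), O4-C6 measures 1.50 Å (0.94).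

The path goes on beyond the point at 96% of that stretch: the energy there is still 20.4 kcal/mol above the minimum at the product end of the path. The step has a reaction energy of -50.8 kcal/mol between the minima at the two ends of the path, in electronic energy at B3LYP-D3(BJ)/def2-SVP in the gas phase. Oxidised sulfur needs a larger basis than def2-SVP. This step's reaction energy is better taken from ωB97M-V/def2-TZVP, which on the same geometries gives -42.3 kcal/mol.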